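`C/[CH:6]=[C:2](/C)[CH:5]=[O:8]`

The bond to be made is C6-O8: the aldehyde oxygen O8 has to reach the alkene carbon C6, which carries a methyl group and a hydrogen. No bond is broken outright. The starting material `C/[CH:6]=[C:2](/C)[CH:5]=[O:8]` is an open chain in which C6 is doubly bonded to C2, C2 is joined to the aldehyde carbon C5, and C5 is doubly bonded to O8. In the product `C[CH:6]1[O:8][CH:5]=[C:2]1C` these four atoms make up the ring. Reading the two drawings side by side, C2-C6 drops to a single bond, C2-C5 rises to a double bond, and C5-O8 drops to a single bond. At the saddle point the reacting atoms form a ring of four atoms, C6, C2, C5 and O8.

For somebody who wants to use such a result, three plain questions come up. How high is the climb to that saddle point? What number do other levels give for the same climb? And what is the price of the product relative to the open chain?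

A word on how the energies are counted: the level is B3LYP-D3(BJ)/def2-SVP in the gas phase and the energies are given in electronic energy, unless something else is named; a barrier is counted from the minimum at the reactant end of the path. The saddle point and the minima on both sides were optimised at B3LYP-D3(BJ)/def2-SVP, and every other level is a single point on those geometries.

For the climb, the calculation gives a barrier of 54.8 kcal/mol in electronic energy above the minimum at the reactant end of the path at B3LYP-D3(BJ)/def2-SVP in the gas phase. With the dispersion term left out, it gives a barrier of 54.7 kcal/mol in electronic energy above the minimum at the reactant end of the path at B3LYP/def2-SVP//B3LYP-D3(BJ)/def2-SVP in the gas phase. The third level gives a barrier of 53.9 kcal/mol in electronic energy above the minimum at the reactant end of the path at ωB97M-V/def2-TZVP//B3LYP-D3(BJ)/def2-SVP in the gas phase.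

Now the product end of the path. The geometry's own level gives a reaction energy of 25.1 kcal/mol in electronic energy between the minima at the two ends of the path at B3LYP-D3(BJ)/def2-SVP in the gas phase. The next calculation gives a reaction energy of 24.4 kcal/mol in electronic energy between the minima at the two ends of the path at B3LYP/def2-SVP//B3LYP-D3(BJ)/def2-SVP in the gas phase, and the third gives a reaction energy of 20.8 kcal/mol in electronic energy between the minima at the two ends of the path at ωB97M-V/def2-TZVP//B3LYP-D3(BJ)/def2-SVP in the gas phase.

How much does the barrier move from level to level? According to the calculation, at B3LYP-D3(BJ)/def2-SVP, in electronic energy, the D3(BJ) dispersion term moves the barrier, counted from the minimum at the reactant end of the path, by 0.1 kcal/mol, which counts as about the same. As for the third level, going from B3LYP-D3(BJ)/def2-SVP to ωB97M-V/def2-TZVP//B3LYP-D3(BJ)/def2-SVP, in electronic energy in the gas phase, moves the barrier, counted from the minimum at the reactant end of the path, by 0.9 kcal/mol, which counts as about the same.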